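The reactant side holds one chain: an imine nitrogen with its hydrogen, a formyl-type carbon, a nitrogen that bears a methyl group, and behind that a hydrazine end of two nitrogens.

`[H]/[N:6]=[CH:8]/[N:7](C)[NH:3][NH2:4]>>C/[N:7]=[CH:8]\[NH2:6].[H]/[N:4]=[N:3]\[H]`

As drawn, N6-H4 forms, while H4-N4 and N7-N3 break; the chain comes apart into a methyl-substituted amidine and diazene. The reacting atoms form a ring of six atoms at the transition state. In the calculation, the product end of the path is one complex in which the product molecules lie side by side.

Reactant end of the path, transition state, product end: in that order, the named atoms' IAO charges, at B3LYP-D3(BJ)/def2-SVP, in e: H4 0.25, 0.27, 0.27; N4 -0.45, -0.24, -0.23; N3 -0.22, -0.24, -0.23; N7 -0.10, -0.32, -0.36; C8 0.10, 0.11, 0.13; N6 -0.51, -0.51, -0.47.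

N7 is the nitrogen that carries the methyl group; in the reactant it sits between C8 and the hydrazine end. By the computed charges, among the named atoms N7 has become more negative by 0.22 e on the way to the transition state, more than any other.

N4 is the terminal nitrogen of the hydrazine end, the one that holds H4 in the reactant and becomes one end of diazene. On that side, the largest shift toward positive charge among the named atoms on the way to the transition state is N4's: 0.21 e.

By the transition state the larger part of the shift in charge on the named atoms has taken place.

Once more in the order reactant end of the path, transition state, product end, the bonds that change have these Wiberg orders (IAO basis, at B3LYP-D3(BJ)/def2-SVP): N6-H4 0.00, 0.25, 0.90; H4-N4 0.92, 0.65, 0.00; N7-N3 1.00, 0.28, 0.02; N3-N4 1.03, 1.54, 2.05; C8-N7 1.17, 1.49, 1.74; N6-C8 1.81, 1.47, 1.22.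

N7-N3 is the link between the methyl-bearing nitrogen and the hydrazine end, and N6-H4 is the new bond from the imine nitrogen to the transferred hydrogen. In the optimised structures, at the transition state N7-N3, which breaks, has gone through 74% of its change in bond order, the most among the bonds that form or break, and N6-H4, which forms, through 27%, the least.

Added up over the changing bonds that end at one atom, the Wiberg orders at the reactant end of the path, at the transition state and at the product end come to: N7 (N7-N3 and C8-N7): 2.17, 1.77, 1.76, at the transition state neither lowest nor highest by as much as 0.10; N4 (H4-N4 and N3-N4): 1.95, 2.19, 2.05, highest at the transition state.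

For the cleavage of the chain through the ring of six atoms, the calculation finds a 44.1 kcal/mol barrier in electronic energy above the minimum at the reactant end of the path at ωB97M-V/def2-TZVP//B3LYP-D3(BJ)/def2-SVP in the gas phase.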